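If I keep one saddle point and only change the level of theory, how far does its barrier differ from level to level?

Good question; let us begin with the drawing: `Fc1cccc([N:9]=[N+:5]=[N-:4])c1.COB(OC)[CH:2]=[CH2:3]>>COB(OC)[C@H:2]1[N:9](c2cccc(F)c2)[N:5]=[N:4][CH2:3]1`. The fluorinated aryl ring sits on N9, the nitrogen at the inner end of the azide. N5 stands in the middle of that chain, and N4 at its open end carries no group. On the other partner, the boron with its two methoxy groups sits on C2, and C3 is a bare methylene end.

As drawn, from left to right, this step is a 1,3-dipolar cycloaddition of an azide to an alkene.

Two bonds form, N9-C2 and N4-C3. N9-N5 drops to a single bond, and C2-C3 drops to a single bond. At the saddle point the reacting atoms form a ring of five atoms.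

That saddle point and the minima on both sides were optimised at B3LYP-D3(BJ)/def2-SVP, and every other level is a single point on those geometries. So there are two questions for you. What barrier does each level give for this one saddle point? And how far does each number lie from the one at the geometry's own level?

First the convention: unless something else is named, barriers are counted from the separated molecules and given in electronic energy, in the gas phase, at B3LYP-D3(BJ)/def2-SVP. The starting number is a 9.0 kcal/mol barrier at B3LYP-D3(BJ)/def2-SVP in the gas phase, in electronic energy, above the separated molecules.

The first single point changes the basis set alone and yields a 13.4 kcal/mol barrier at B3LYP-D3(BJ)/def2-TZVP//B3LYP-D3(BJ)/def2-SVP in the gas phase, in electronic energy, above the separated molecules. The second keeps that basis set, changes the functional and arrives at a 12.9 kcal/mol barrier at PBE0-D3(BJ)/def2-TZVP//B3LYP-D3(BJ)/def2-SVP in the gas phase, in electronic energy, above the separated molecules. The remaining two share one functional and differ in basis set. One of them comes to a 12.9 kcal/mol barrier at M06-2X/6-31G(d)//B3LYP-D3(BJ)/def2-SVP in the gas phase, in electronic energy, above the separated molecules. The other comes to a 15.3 kcal/mol barrier at M06-2X/6-311+G(d,p)//B3LYP-D3(BJ)/def2-SVP in the gas phase, in electronic energy, above the separated molecules.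

Now the reaction energies, in the same sequence. How far apart do the two sides of the equation lie? The geometry's own level opens with a reaction energy of -29.7 kcal/mol at B3LYP-D3(BJ)/def2-SVP in the gas phase, in electronic energy, between the separate, relaxed molecules of the two sides. The first single point has a reaction energy of -22.4 kcal/mol at B3LYP-D3(BJ)/def2-TZVP//B3LYP-D3(BJ)/def2-SVP in the gas phase, in electronic energy, between the separate, relaxed molecules of the two sides. The second has a reaction energy of -31.8 kcal/mol at PBE0-D3(BJ)/def2-TZVP//B3LYP-D3(BJ)/def2-SVP in the gas phase, in electronic energy, between the separate, relaxed molecules of the two sides. The remaining pair has a reaction energy of -36.3 kcal/mol at M06-2X/6-31G(d)//B3LYP-D3(BJ)/def2-SVP in the gas phase, in electronic energy, between the separate, relaxed molecules of the two sides, and then a reaction energy of -32.3 kcal/mol at M06-2X/6-311+G(d,p)//B3LYP-D3(BJ)/def2-SVP in the gas phase, in electronic energy, between the separate, relaxed molecules of the two sides.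

Back to the barrier, for your actual question: the shifts against the geometry's own level, taken in the same sequence.

For the change of basis set, from B3LYP-D3(BJ)/def2-SVP to B3LYP-D3(BJ)/def2-TZVP//B3LYP-D3(BJ)/def2-SVP the barrier, counted from the separated molecules, rises by 4.4 kcal/mol; both barriers are in electronic energy in the gas phase.

For the second single point, from B3LYP-D3(BJ)/def2-SVP to PBE0-D3(BJ)/def2-TZVP//B3LYP-D3(BJ)/def2-SVP the barrier, counted from the separated molecules, rises by 3.9 kcal/mol; both barriers are in electronic energy in the gas phase.

For the third, from B3LYP-D3(BJ)/def2-SVP to M06-2X/6-31G(d)//B3LYP-D3(BJ)/def2-SVP the barrier, counted from the separated molecules, rises by 3.9 kcal/mol; both barriers are in electronic energy in the gas phase.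

And for the fourth, from B3LYP-D3(BJ)/def2-SVP to M06-2X/6-311+G(d,p)//B3LYP-D3(BJ)/def2-SVP the barrier, counted from the separated molecules, rises by 6.3 kcal/mol; both barriers are in electronic energy in the gas phase.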